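`FC(F)(F)C1(C(F)(F)F)C[C:9](=[O+:3][O-:4])C1`

Notes to self, one step only. The reacting atoms are C9, O3 and O4. C9 has a methylene group on each side and holds O3 by a double bond. O3 bears the formal plus charge, and O4, at the end of the chain, bears the formal minus charge. The ring here has four carbons. The carbon across it carries two trifluoromethyl groups, which sit on neither of the methylene groups and stay away from the reacting atoms as drawn.

The whole step as drawn: `FC(F)(F)C1(C(F)(F)F)C[C:9](=[O+:3][O-:4])C1>>FC(F)(F)C1(C(F)(F)F)C[C:9]2(C1)[O:4][O:3]2`

As drawn, from left to right, this step is a closure of a carbonyl oxide to a dioxirane.

What has to change? C9-O4 forms. C9-O3 drops to a single bond. The oxygen-oxygen link is drawn single on the right, and the formal charges are gone there. The product has a three-membered ring made of one carbon and two oxygens, and the four-membered ring stays in place.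

Now the open questions. How long is the new bond at the saddle point, and how far has it come? What is left of the double bond? What happens to the charge at the two ends of the new bond? How many stages does the change take?

The optimised transition state has C9-O4 at 1.97 Å at the transition state, and the finished ring has C9-O4 at 1.37 Å at the product end of the path. A note on terms: the bond orders are of Wiberg's kind, in the IAO basis and the charges are IAO charges, at B3LYP-D3(BJ)/def2-SVP. The saddle point has C9-O4 with a bond order of 0.38 at the transition state and C9-O3 with a bond order of 1.40. C9-O4 has covered 10% of the way to its product bond order. The transition state is early.

On to the charges, one atom at a time. The calculation has a charge of 0.30 e on C9 at the reactant end of the path and a charge of 0.43 e on C9 at the transition state. For the oxygen end of the new bond, the pair is a charge of -0.44 e on O4 at the reactant end of the path and a charge of -0.41 e on O4 at the transition state.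

Along the path the bonds change in one stage.

Then the energies. The setting, unless another is named: free energy (low modes after Grimme, 1 M), ωB97M-V/def2-TZVP//B3LYP-D3(BJ)/def2-SVP, the gas phase, with a barrier measured from the minimum at the reactant end of the path. How high is the climb to the saddle point? Reaching it costs a 16.3 kcal/mol barrier above the minimum at the reactant end of the path, in free energy (low modes after Grimme, 1 M) at ωB97M-V/def2-TZVP//B3LYP-D3(BJ)/def2-SVP in the gas phase. And where does the step end? The closed ring comes out with a reaction energy of -27.0 kcal/mol between the minima at the two ends of the path, in free energy (low modes after Grimme, 1 M) at ωB97M-V/def2-TZVP//B3LYP-D3(BJ)/def2-SVP in the gas phase.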